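What do the two sides of this step look like, and which bonds change between which atoms?

Start with what sits at the reacting atoms in the drawing: `[cH:4]1[cH:2][n:10][n:6][cH:11][n:9]1.C=CC[CH:5]=[CH2:8]>>C=CC[C@@H:5]1[C@H:11]2[N:6]=[N:10][C@H:2]([CH:4]=[N:9]2)[CH2:8]1`. As drawn, from left to right, this step is a Diels-Alder reaction of an azine with an alkene.

The azine `[cH:4]1[cH:2][n:10][n:6][cH:11][n:9]1` is a triazine, a six-membered ring of three carbons and three nitrogens. Its reacting carbons, C2 and C11, each carry one hydrogen. C2 has N10 and C4 as ring neighbours, while C11 stands between two nitrogens, N6 and N9. The alkene `C=CC[CH:5]=[CH2:8]` is an open chain of five carbons with a double bond at each end and one methylene group between them. Its reacting double bond is C8-C5: C8 is a methylene end, and C5 carries one hydrogen and an allyl group.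

The product `C=CC[C@H:5]1[CH2:8][C@H:2]2[CH:4]=[N:9][C@@H:11]1[N:6]=[N:10]2` is a single bicyclic molecule, with C2 and C11 as bridgeheads joined by three bridges of two atoms each: N10 and N6, C4 and N9, C8 and C5. C2-C8 forms and C11-C5 forms. C8-C5 drops to a single bond. C2-N10, N6-C11, C4-C2 and C11-N9 each drops to a single bond. N10-N6 rises to a double bond, and C4-N9 rises to a double bond.

One set of geometries, optimised at B3LYP-D3(BJ)/def2-SVP, serves both levels; electronic energies in the gas phase are used throughout; by reaction energy is meant the difference between the separate, relaxed molecules of the two sides. For this step the calculation gives a reaction energy of -17.2 kcal/mol at B3LYP-D3(BJ)/def2-SVP and of -11.6 kcal/mol at B3LYP-D3(BJ)/def2-TZVP; the shift is +5.6 kcal/mol. Within the class, over 586 counted steps, the shift has its median at +6.0 kcal/mol; +5.1 kcal/mol to +7.5 kcal/mol holds eight of ten; this step, one of those counted, lies inside that span. As to a further step of the class, add 6.0 kcal/mol to its reaction energy at B3LYP-D3(BJ)/def2-SVP to estimate the one at B3LYP-D3(BJ)/def2-TZVP, usually to within 1.5 kcal/mol, as far as that span reaches from the median; that margin is on the change of level alone. Worked on this step, -17.2 kcal/mol plus 6.0 kcal/mol makes -11.2 kcal/mol, against -11.6 kcal/mol at B3LYP-D3(BJ)/def2-TZVP; the difference, 0.4 kcal/mol, is inside the margin.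

How often such an estimate holds was counted on some computed cases of the class; for further cases it may hold less often.

With the geometries unchanged, a better level, ωB97M-V/def2-TZVP, gives this step a reaction energy of -20.4 kcal/mol.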